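`[N-:3]=[N+:2]=[O:6].Fc1cccc(C[C:8]#[CH:7])c1`

Notes to self on one pair of cycloadditions. What stays the same in both: `[N-:3]=[N+:2]=[O:6]` is one partner, a terminal alkyne is the other, and the chain O6, N2, N3 closes onto C8 and C7 to give a five-membered ring. The two reactions as drawn: `[N-:3]=[N+:2]=[O:6].Fc1cccc(C[C:8]#[CH:7])c1>>Fc1cccc(C[c:8]2[o:6][n:2][n:3][cH:7]2)c1` for the 3-fluorophenyl member, and `[N-:3]=[N+:2]=[O:6].C[Si](C)(C)CC[C:8]#[CH:7]>>C[Si](C)(C)CC[c:8]1[o:6][n:2][n:3][cH:7]1` for the (trimethylsilyl)methyl member. Reading the drawings, two bonds form: O6-C8 at one end of the chain and N3-C7 at the other. C7 keeps its hydrogen all the way through. C8 carries a methylene in both alkynes.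

Now the one change. That methylene bears 3-fluorophenyl in one reaction and (trimethylsilyl)methyl in the other. The varied group therefore stands on neither atom of the alkyne that takes a new bond, but on the atom next to C8: its first atom is two bonds away from C8. Nothing else in the drawings differs.

What is open, then? Does a change at that distance reach the barrier at all, and in which direction? How far has each new bond come in each transition state? Does the end of the step move?

Convention for everything below: the level is ωB97M-V/def2-TZVP//B3LYP-D3(BJ)/def2-SVP in the gas phase, the energies are given in electronic energy and a barrier is counted from the complex of the two partners, unless something else is named. Across the pair, going from the (trimethylsilyl)methyl member to the 3-fluorophenyl member raises the barrier in electronic energy above the complex of the two partners at ωB97M-V/def2-TZVP//B3LYP-D3(BJ)/def2-SVP in the gas phase by 1.5 kcal/mol, from 30.4 kcal/mol to 31.9 kcal/mol.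

On to the transition states, one member beside the other. For the bonds, bond orders are Wiberg bond orders in the IAO basis, at B3LYP-D3(BJ)/def2-SVP. The varied group hangs on the C8 side of the alkyne. The bond to ask about is O6-C8, then N3-C7 at the other end of the chain, and then how evenly the two change. On the position along the path, the transition state is early in both members. Setting the two members side by side, the two members are about the same in the mean share of their change in bond order that the two forming bonds have made, the share of its change in bond order that O6-C8 has made, the share of its change in bond order that N3-C7 has made and the synchronicity, all at the transition state.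

Next question: where does each path end? Comparing the two ends of the step, the reaction energy in electronic energy between the minima at the two ends of the path at ωB97M-V/def2-TZVP//B3LYP-D3(BJ)/def2-SVP in the gas phase for the (trimethylsilyl)methyl member, -44.6 kcal/mol, is lower than that for the 3-fluorophenyl member, -43.4 kcal/mol.

To see how far the effect on the barrier hangs on the method, set beside it a barrier for the (trimethylsilyl)methyl member of 25.9 kcal/mol in electronic energy above the complex of the two partners at B3LYP-D3(BJ)/def2-SVP in the gas phase and a barrier for the 3-fluorophenyl member of 27.7 kcal/mol in electronic energy above the complex of the two partners at B3LYP-D3(BJ)/def2-SVP in the gas phase.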